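Read off the drawing `Clc1ccccc1[N:3]=[C:7]=[N:6]c1ccccc1Cl.[O:4]=[CH:5][OH:8]>>Clc1ccccc1[NH:3]/[C:7](=[N:6]/c1ccccc1Cl)[O:4][CH:5]=[O:8]`, the carbodiimide carbon C7 sits between N3 and N6, double-bonded to each, and each of these nitrogens carries a phenyl ring with a chlorine atom on the ring carbon next to the point of attachment. C7 itself bears no hydrogen and no substituent beyond these two nitrogens. N3 and N6 carry the same group, so the two ends of the carbodiimide are drawn alike; the labels mark N3 as the nitrogen that receives H8. The partner is an acid with one carbon, C5, which bears a hydrogen, the doubly bound O4 and the hydroxyl oxygen O8, and O8 holds H8. No further group stands next to the reacting atoms on this side.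

The step drawn here, read from left to right, is an addition of a carboxylic acid to a carbodiimide over a ring of six, giving the O-acylisourea.

The drawn step forms N3-H8 and C7-O4 and breaks O8-H8. In the same drawing C5-O8 rises to a double bond, O4-C5 drops to a single bond and N3-C7 drops to a single bond. On the right-hand side C7 carries O4, N3 and N6, O4 is joined to C5, and N3 carries the former H8 beside its ring. The drawing leaves open how these changes are spaced along the path and how high the path climbs.

Here the level is B3LYP-D3(BJ)/def2-SVP in the gas phase, energies are told in electronic energy and a barrier is measured from the complex of the two partners, save where something else is named. By bond order is meant the Wiberg bond order in the IAO basis. The atoms to watch are H8, O8 and N3, and with them C7 and O4. 3% into the stretch of the path in which the bonds change, the electronic energy at B3LYP-D3(BJ)/def2-SVP in the gas phase stands at 3.6 kcal/mol above the complex of the two partners; N3-H8 is 1.73 Å long (bond order 0.13), C7-O4 is 2.49 Å long (0.04), O8-H8 is 1.00 Å long (0.70).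

Where on the path does the transition state lie? The transition state is reached at 54% of the stretch of the path in which the bonds change. How much of the change in bond order has been made there? The three forming and breaking bonds have made 44% of their change in bond order at the transition state, on average: by that measure (under 40% early, over 60% late) it is central; where it lies on the way, in per cent of the stretch, is another measure. How high is that point? The climb comes out as a 14.5 kcal/mol barrier in electronic energy above the complex of the two partners at B3LYP-D3(BJ)/def2-SVP in the gas phase. Beside it stands a 17.5 kcal/mol barrier in electronic energy above the complex of the two partners at ωB97M-V/def2-TZVP//B3LYP-D3(BJ)/def2-SVP in the gas phase.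

Do N3-H8 and O8-H8, the two bonds to H8, change together or one after the other? Along the path N3-H8 and O8-H8 change together. For the same pair, at the transition state, N3-H8 and O8-H8 are about equally far along. And where does C7-O4 reach the middle of its change? C7-O4 reaches half of its change at 66% of the stretch of the path in which the bonds change.

Turn again to H8 and to the pair C7 and O4. 97% into the stretch of the path in which the bonds change, the electronic energy at B3LYP-D3(BJ)/def2-SVP in the gas phase stands at 2.7 kcal/mol below the complex of the two partners; N3-H8 is 1.03 Å long (bond order 0.78), C7-O4 is 1.49 Å long (0.84), O8-H8 is 1.70 Å long (0.08). From the point at 97% of that stretch the energy has 4.6 kcal/mol yet to fall to the minimum at the product end of the path. The calculation gives a reaction energy that comes to -7.3 kcal/mol in electronic energy between the minima at the two ends of the path at B3LYP-D3(BJ)/def2-SVP in the gas phase.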